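Start with what is drawn. In `O=C1CC[N+:6](=[CH2:4])[N-:9]1` C4 is a bare methylene end, double-bonded to the ring nitrogen N6, which bears the formal plus charge. N9 is bonded to N6, bears the formal minus charge and sits right next to the carbonyl carbon. The ring of this molecule has five members. In `Fc1ccc([C:3]#[CH:5])cc1` the triple bond has two different ends: C5 bears a hydrogen, and C3 bears the fluorophenyl ring.

C4 and N9 are the two ends that have to bond to the alkyne, and each alkyne carbon takes one of them. That gives a fork. The substituted carbon at nitrogen path is `O=C1CC[N+:6](=[CH2:4])[N-:9]1.Fc1ccc([C:3]#[CH:5])cc1>>O=C1CC[N:6]2[CH2:4][CH:5]=[C:3](c3ccc(F)cc3)[N:9]12`: C4-C5 forms, N9-C3 forms, and the aryl-bearing C3 ends up on N9. The substituted carbon at carbon path is `O=C1CC[N+:6](=[CH2:4])[N-:9]1.Fc1ccc([C:3]#[CH:5])cc1>>O=C1CC[N:6]2[CH2:4][C:3](c3ccc(F)cc3)=[CH:5][N:9]12`: C4-C3 forms, N9-C5 forms, and the aryl-bearing C3 ends up on C4. Both paths make two new bonds, and in both C4-N6 drops to a single bond and C3-C5 drops from a triple to a double bond.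

The forecaster reasoned that C4 and C5 would carry the large orbital coefficients. It reasoned that pairing C4 with C5 would leave C3 as a benzylic centre with its developing charge spread over the aryl ring. The forecaster argued that the other pairing would mismatch the coefficients and would put developing charge on C5 with nothing to stabilise it. The forecaster expected that the substituted carbon at nitrogen path would have the lower barrier, and it guessed a size for the gap.

Unless the sentence names something else, read every energy as electronic energy at ωB97M-V/def2-TZVP on geometries from B3LYP-D3(BJ)/def2-SVP in the gas phase and every barrier as measured from the separated molecules. The order of the two barriers: the blind forecast that the substituted carbon at nitrogen path would have the lower barrier holds: the barrier in electronic energy above the separated molecules at ωB97M-V/def2-TZVP//B3LYP-D3(BJ)/def2-SVP in the gas phase on the substituted carbon at carbon path, 11.0 kcal/mol, is higher than that on the substituted carbon at nitrogen path, 9.0 kcal/mol. The blind forecast of 3.0 kcal/mol for the gap by which the substituted carbon at nitrogen path would lie below the other, both barriers taken in electronic energy above the separated molecules at ωB97M-V/def2-TZVP//B3LYP-D3(BJ)/def2-SVP in the gas phase, came out 1.0 kcal/mol too large, which counts as a hit.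

Reading the two barriers against each other in the calculation, the barrier in electronic energy above the separated molecules at ωB97M-V/def2-TZVP//B3LYP-D3(BJ)/def2-SVP in the gas phase of the substituted carbon at carbon path lies 2.0 kcal/mol above that of the substituted carbon at nitrogen path. The substituted carbon at nitrogen path is favoured over the substituted carbon at carbon path, of the paths computed. The same two transition states give a second pair of barriers: the barrier in electronic energy above the separated molecules at B3LYP-D3(BJ)/def2-SVP in the gas phase on the substituted carbon at carbon path, 7.2 kcal/mol, is higher than that on the substituted carbon at nitrogen path, 3.2 kcal/mol. What about the products? The reaction energy in electronic energy between the separate, relaxed molecules of the two sides at ωB97M-V/def2-TZVP//B3LYP-D3(BJ)/def2-SVP in the gas phase on the substituted carbon at nitrogen path, -58.1 kcal/mol, and that on the substituted carbon at carbon path, -59.0 kcal/mol, are about the same.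

Now the transition states themselves. By bond order is meant the Wiberg bond order in the IAO basis, by charge the IAO charge, at B3LYP-D3(BJ)/def2-SVP. The transition state is early in both paths. Take the substituted carbon at nitrogen path, with its new bonds C4-C5 and N9-C3. C4-C5 has covered 37% of the way to its product bond order at the transition state of the substituted carbon at nitrogen path, and N9-C3 has covered 16% of the way to its product bond order. Read as a pair, at the transition state of the substituted carbon at nitrogen path, N9-C3 is less advanced than C4-C5. Over on the substituted carbon at carbon path the new bonds are C4-C3 and N9-C5. C4-C3 has covered 30% of the way to its product bond order at the transition state of the substituted carbon at carbon path, and N9-C5 has covered 30% of the way to its product bond order. Read the same way, C4-C3 and N9-C5 are about equally far along at the transition state of the substituted carbon at carbon path.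

Charges next, in the same two structures. The two carbons from the alkyne carry -0.25 e on C5 at the transition state of the substituted carbon at nitrogen path and 0.00 e on C3. Their counterparts carry -0.09 e on C3 at the transition state of the substituted carbon at carbon path and -0.16 e on C5. At C4, the charge on C4 at the transition state of the substituted carbon at nitrogen path, -0.16 e, and that at the transition state of the substituted carbon at carbon path, -0.16 e, are about the same. At N9, the charge on N9 at the transition state of the substituted carbon at carbon path, -0.27 e, is more positive than that at the transition state of the substituted carbon at nitrogen path, -0.32 e. Does the charge on N9 at the transition state go along with the barrier in this pair? In this pair the lower barrier in electronic energy above the separated molecules at ωB97M-V/def2-TZVP//B3LYP-D3(BJ)/def2-SVP in the gas phase goes with the more negative charge on N9 at the transition state.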